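`C=C/[CH:4]=[CH:9]\[CH:5]=[CH:3]/[CH2:8]N(C)C(C)=O>>C=C[CH2:4]/[CH:9]=[CH:5]\[CH:3]=[CH:8]\N(C)C(C)=O`

`C=C/[CH:4]=[CH:9]\[CH:5]=[CH:3]/[CH2:8]c1ccoc1>>C=C[CH2:4]/[CH:9]=[CH:5]\[CH:3]=[CH:8]\c1ccoc1`

The two reactions drawn here belong to one class: read from left to right, each is a [1,5]-sigmatropic hydrogen shift.

Both reactants share one open chain of seven carbon atoms. A terminal vinyl group stands on C4; then come the double bond C9-C4, the single bond C5-C9, the double bond C3-C5 and the single bond C8-C3. The chain ends at C8, a methylene carbon that carries H8. Both internal double bonds are drawn cis. In both reactions the bond H8-C8 breaks and the bond H8-C4 forms, which carries H8 from C8 to C4. In the same step, C8-C3 and C5-C9 each rise to a double bond, while C3-C5 and C9-C4 each drop to a single bond. The one group that is changed stands directly on C8, the carbon whose bond to H8 breaks. In the acetyl(methyl)amino member it is a nitrogen atom that also bears a methyl group and an acetyl group; in the 3-furyl member it is a furan ring joined to C8 through a ring carbon. Each product keeps the vinyl group, now on the methylene carbon C4. Next to C4 stands a conjugated diene with C5-C9 drawn cis and C8-C3 drawn trans, and the changed group remains on C8, now an alkene carbon.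

At 1.0 kcal/mol or less a gap counts as too close to call; no structure is optimised anew in the solvent model: the geometries are the gas-phase ones; both members' barriers are counted from the reactant at its lowest located minimum; the barriers are given in electronic energy, all of them at B3LYP-D3(BJ)/def2-SVP.

In the gas phase, the acetyl(methyl)amino member has a barrier of 35.3 kcal/mol and the 3-furyl member one of 36.4 kcal/mol: the acetyl(methyl)amino member has the lower barrier, by 1.1 kcal/mol.

In a conductor-like polarizable continuum model of acetonitrile the barrier is 36.2 kcal/mol for the acetyl(methyl)amino member and 37.3 kcal/mol for the 3-furyl member, a gap of 1.1 kcal/mol with the acetyl(methyl)amino member as the lower.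

Between the gas phase and the conductor-like model of acetonitrile the two barriers move by +0.9 kcal/mol (the acetyl(methyl)amino member) and +0.9 kcal/mol (the 3-furyl member): taken as the 3-furyl member's barrier less the acetyl(methyl)amino member's, the gap is +1.1 kcal/mol before the change and after, the same to the tenth.

Across 243 counted pairs of 139 reactions in this class, the median size of a barrier's move is 0.6 kcal/mol, that of a gap's move 0.1 kcal/mol; 0.4 kcal/mol or less is the move of eight gaps in ten; 113 of the pairs have a gap that is called in the gas phase: in the conductor-like model of acetonitrile the order is kept in 105 of these, turned round in none and too close to call in 8; this pair is one of those counted.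

Should a further pair of this class come up, the gap in the gas phase stands for the gap in the conductor-like model of acetonitrile, give or take 0.4 kcal/mol in eight cases of ten; the barriers themselves move at least twice as far: 0.6 kcal/mol in the median against 0.1 kcal/mol; these numbers leave aside how near the continuum model comes to the truth.

With 0.0 kcal/mol, the move of this pair's gap lies within the allowance of 0.4 kcal/mol; the order of the two holds, with the acetyl(methyl)amino member the lower in the gas phase as in the conductor-like model of acetonitrile.

How often such an estimate holds was counted on some computed cases of the class; for further cases it may hold less often.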